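Reading the groups off `COC(=O)[C@@:9]12[C@@H](SC)C[C@@H:5]([CH:6]=[CH:8]1)[O:1][C:2]2=O>>COC(=O)[C:9]1=[CH:8][CH:6]=[CH:5]C[C@@H]1SC.O=[C:2]=[O:1]`: C9 is a quaternary bridgehead carrying the ester group, and its other neighbours are the lactone carbonyl carbon C2, the alkene carbon C8 and a ring carbon bearing the methylsulfanyl group. C5, the other bridgehead, holds one hydrogen and is bonded to the lactone oxygen O1, the alkene carbon C6 and a methylene carbon, which links on to the sulfur-bearing carbon. The step drawn here, read from left to right, is a retro-Diels-Alder loss of carbon dioxide from the bicyclic adduct of a 2-pyrone and an alkene. Three two-atom bridges join C9 and C5 in the adduct: the alkene pair C8 and C6, the lactone pair C2 and O1, and the saturated pair of carbons. Two bonds break, C9-C2 and C5-O1, and they cut the lactone bridge free at both bridgeheads. C2 and O1 leave as carbon dioxide, where O1-C2 rises to a double bond. In the carbon ring, C9-C8 rises to a double bond, C6-C5 rises to a double bond and C8-C6 drops to a single bond. The new product is a monocyclic six-membered carbocycle with two conjugated double bonds. C9 now bears the ester group on the end of that diene, beside the sulfur-bearing carbon, and C5 sits at the other end, bearing one hydrogen and the methylene carbon. Gas phase, electronic energies, barriers from the reactant at its lowest located minimum; the geometries come from B3LYP-D3(BJ)/def2-SVP. The barrier of this step: 28.3 kcal/mol at B3LYP-D3(BJ)/def2-SVP; 35.6 kcal/mol at ωB97M-V/def2-TZVP; the move, +7.3 kcal/mol. Among the 244 steps of its class computed alike the median move is +6.9 kcal/mol; between +6.3 kcal/mol and +7.3 kcal/mol lie eight of ten: this step lies at the upper edge of that span. To estimate the barrier at ωB97M-V/def2-TZVP of a next step computed alike, take its barrier at B3LYP-D3(BJ)/def2-SVP, add the median of the class and keep 0.6 kcal/mol as allowance; eight of ten or more of the counted steps lay inside. This step's own barriers, 28.3 kcal/mol at B3LYP-D3(BJ)/def2-SVP and 35.6 kcal/mol at ωB97M-V/def2-TZVP, differ by 7.3 kcal/mol; the sum with the median, 35.2 kcal/mol, is 0.4 kcal/mol off, within the allowance. This step is itself among the 244 steps counted.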